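`C[BH-:7](C)[N+:1](c1ccc(Br)cc1)=[CH2:4]`

A para-bromophenyl ring sits on nitrogen N1, the methylene end C4 is doubly bonded to that same nitrogen, and boron B7, also bonded to N1, carries two methyl groups and the hydrogen H7: `C[BH-:7](C)[N+:1](c1ccc(Br)cc1)=[CH2:4]>>C[B:7](C)[N:1](c1ccc(Br)cc1)[CH3:4]`. As drawn, from left to right, this step is a hydride shift from boron to carbon in the Lewis adduct of a borane and an imine. The step starts from the Lewis adduct of the borane and the imine, and the B-N bond stays; the saddle point and the path are computed here for that adduct alone, in the gas phase. The molecule on the left is one adduct with two formal charges in it, minus on B7 and plus on N1. The molecule on the right has lost both charges and is a neutral compound. One bond is new on the product side, H7-C4, and with it the methylene end C4 becomes a methyl group, the third in the molecule. One bond is gone, B7-H7, which leaves boron with three bonds where the left side shows four. B7 and C4 are both bonded to N1, so H7 changes from one neighbour of that nitrogen to another. The C4-N1 bond drops to a single bond. N1 shows four bonds on the left, counting the double one, and three on the right. C4 has four bonds on each side: two hydrogens and the double bond on the left, three hydrogens and the single bond to N1 on the right. In this class one molecule becomes another; geometries, harmonic frequencies and energies are all computed at B3LYP-D3(BJ)/def2-SVP in the gas phase; for both reaction energies the reactant side's energy is taken off the product side's: a difference between the reactant and the product, each at its lowest located minimum. For this step the calculation gives a reaction energy of -37.7 kcal/mol in electronic energy and of -36.7 kcal/mol with zero-point energy: its correction is +1.0 kcal/mol. Every vibration keeps some energy even at absolute zero, its zero-point energy; no molecule is gained or lost here, so the correction reflects stiffer or softer vibrations, not more or fewer of them. Over all 14,077 computed steps in which one molecule becomes another, whatever their class, none larger than 26 non-hydrogen atoms, the corrections have their median at 0.0 kcal/mol; -0.9 kcal/mol to +1.8 kcal/mol holds four in five; where no class is known, nothing is added to the electronic reaction energy; keep a margin of 1.8 kcal/mol. Set apart as this class, 90 counted steps show a median correction of +1.8 kcal/mol, with +1.1 kcal/mol to +2.8 kcal/mol for four in five; the step told here stands under that range. On a further step of the class the estimate of the reaction energy with zero-point energy is its electronic reaction energy plus 1.8 kcal/mol, give or take 1.0 kcal/mol, as far as that range reaches from the median; neither margin says how accurate a reaction energy is at this level: each measures the spread of the correction. Worked on this step, the rule by the count of molecules keeps -37.7 kcal/mol; computed: -36.7 kcal/mol; 1.0 kcal/mol apart, inside the count's margin of 1.8 kcal/mol. With the class's median instead, -37.7 kcal/mol plus 1.8 kcal/mol makes -35.9 kcal/mol, 0.8 kcal/mol away from the computed -36.7 kcal/mol, inside the class's margin of 1.0 kcal/mol; of the two the class's rule lands nearer; a step beyond the end of the class's range that lies nearer the median can still lie inside the class's margin, which is that range's longer side.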